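Question: for the addition of `C=CC[N+:7](=[CH2:9])[O-:3]` to `[CH2:6]=[CH:2]OC(C)=O`, how high is the barrier at each of the levels applied to the same set of optimised structures, and how does each level differ from the one that gave the geometries?

Answer. Two new bonds have to be made: C9-C6 forms and O3-C2 forms. As drawn, C9-N7 drops to a single bond and C6-C2 drops to a single bond. C9 is the methylene carbon attached to the positively charged N7, and O3 is the negatively charged oxygen on that same nitrogen. In the partner, C2 is the vinyl carbon that carries the acetoxy group, and C6 is the terminal methylene carbon beside it. The labelled reaction is `C=CC[N+:7](=[CH2:9])[O-:3].CC(=O)O[CH:2]=[CH2:6]>>C=CC[N:7]1[CH2:9][CH2:6][C@H:2](OC(C)=O)[O:3]1`. The product `C=CC[N:7]1[CH2:9][CH2:6][C@H:2](OC(C)=O)[O:3]1` holds a ring of five members, in which O3 is joined to N7 and to the carbon bearing the acetoxy group. The allyl group on N7 and the acetyl part of the ester appear unchanged on both sides. At the saddle point the reacting atoms form a ring of five atoms, and its shape is endo.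

The saddle point and the minima on both sides were optimised at B3LYP-D3(BJ)/def2-SVP in the gas phase; every other level enters as a single point on those structures. Two things are open. What barrier does each level assign to this step? By how much does each differ from the geometry's own level?

As a convention for what comes next, energies are given in electronic energy at B3LYP-D3(BJ)/def2-SVP in the gas phase, unless something else is named, and a barrier is counted from the separated molecules. On its own structures, the optimisation level yields a 7.3 kcal/mol barrier in electronic energy above the separated molecules at B3LYP-D3(BJ)/def2-SVP in the gas phase. Staying with the related level in the other basis set, the single points return a 15.1 kcal/mol barrier in electronic energy above the separated molecules at B3LYP/6-31G(d)//B3LYP-D3(BJ)/def2-SVP in the gas phase. Next in the order of names, the calculation finds a 10.0 kcal/mol barrier in electronic energy above the separated molecules at ωB97X-D/def2-SVP//B3LYP-D3(BJ)/def2-SVP in the gas phase. The remaining level assigns a 15.9 kcal/mol barrier in electronic energy above the separated molecules at ωB97X-D/def2-TZVP//B3LYP-D3(BJ)/def2-SVP in the gas phase.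

Now the reaction energies, in the same order of levels. The optimisation level has a reaction energy of -37.7 kcal/mol in electronic energy between the separate, relaxed molecules of the two sides at B3LYP-D3(BJ)/def2-SVP in the gas phase. The second level comes out with a reaction energy of -32.8 kcal/mol in electronic energy between the separate, relaxed molecules of the two sides at B3LYP/6-31G(d)//B3LYP-D3(BJ)/def2-SVP in the gas phase. The third brings a reaction energy of -44.6 kcal/mol in electronic energy between the separate, relaxed molecules of the two sides at ωB97X-D/def2-SVP//B3LYP-D3(BJ)/def2-SVP in the gas phase. For the fourth, the computed value is a reaction energy of -37.9 kcal/mol in electronic energy between the separate, relaxed molecules of the two sides at ωB97X-D/def2-TZVP//B3LYP-D3(BJ)/def2-SVP in the gas phase.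

What remains are the shifts of the barrier against the geometry's own level, again in the same order. In electronic energy in the gas phase, the change from B3LYP-D3(BJ)/def2-SVP to B3LYP/6-31G(d)//B3LYP-D3(BJ)/def2-SVP raises the barrier, counted from the separated molecules, by 7.8 kcal/mol. In electronic energy in the gas phase, the change from B3LYP-D3(BJ)/def2-SVP to ωB97X-D/def2-SVP//B3LYP-D3(BJ)/def2-SVP raises the barrier, counted from the separated molecules, by 2.7 kcal/mol. In electronic energy in the gas phase, the change from B3LYP-D3(BJ)/def2-SVP to ωB97X-D/def2-TZVP//B3LYP-D3(BJ)/def2-SVP raises the barrier, counted from the separated molecules, by 8.6 kcal/mol.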